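Exam question: for the step `C[C:1]1=[CH:5][CH:8]=[C:3](C=O)[CH2:10][S:2](=O)(=O)[CH2:6]1>>C[C:1](/[CH:5]=[CH:8]\[C:3](C=O)=[CH2:10])=[CH2:6].O=[S:2]=O`, which bonds change, in what order do they change, where does the transition state lie, and how high is the barrier?

Answer: two bonds have to break, C10-S2 and C6-S2, and no new bond between separate atoms has to form. The reactant `C[C:1]1=[CH:5][CH:8]=[C:3](C=O)[CH2:10][S:2](=O)(=O)[CH2:6]1` has a ring of seven atoms, six carbons and one sulfur. In that ring S2 is bonded to C10 and C6 and carries two oxygens. C1 carries a methyl group and C3 a formyl group. Once both bonds to S2 are broken, S2 leaves with its two oxygens as sulfur dioxide, `O=S=O`. The six ring carbons stay joined in sequence, from C6 through C1, C5, C8 and C3 to C10, as the open chain `[CH2:6]=[C:1](C)/[CH:5]=[CH:8]\[C:3](=[CH2:10])C=O`. In the drawing C10-C3 rises to a double bond, and so do C8-C5 and C1-C6. C3-C8 drops to a single bond, and so does C5-C1. The methyl group stays on C1 and the formyl group stays on C3.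

The step drawn here, read from left to right, is a cheletropic loss of sulfur dioxide from a 2,7-dihydrothiepine 1,1-dioxide to a hexa-1,3,5-triene whose middle double bond is cis along the chain.

Throughout, by bond order is meant the Wiberg bond order in the IAO basis. Unless something else is named, an energy here is an electronic energy at B3LYP-D3(BJ)/def2-SVP in the gas phase, and a barrier is counted from the minimum at the reactant end of the path. The path has a single stage.

The atoms to watch are S2, C10 and C6. In the calculation, 24% into the stretch of the path in which the bonds change, the electronic energy at B3LYP-D3(BJ)/def2-SVP in the gas phase stands at 13.8 kcal/mol above the minimum at the reactant end of the path; C10-S2 is 2.22 Å long (bond order 0.48), C6-S2 is 1.90 Å long (0.67).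

Do the two bonds to S2 break together or one after the other? Along the path C6-S2 lags behind C10-S2.

At what point of the path is each of them half changed? C10-S2 is half changed at 34% of the stretch of the path in which the bonds change, and C6-S2 is half changed at 51% of that stretch.

Where does the transition state lie? The transition state lies at 50% of that stretch. Judged by how far the bond changes have come, the transition state is late.

Which of the two bonds has come further at that point? At the transition state, C10-S2 is further along than C6-S2.

How high is the barrier? The calculation gives a 20.2 kcal/mol barrier at B3LYP-D3(BJ)/def2-SVP in the gas phase, in electronic energy, above the minimum at the reactant end of the path. Beside it stands a 36.3 kcal/mol barrier at ωB97M-V/def2-TZVP//B3LYP-D3(BJ)/def2-SVP in the gas phase, in electronic energy, above the minimum at the reactant end of the path.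

Past the transition state, the atoms to watch are again S2, C10 and C6. 99% into the stretch of the path in which the bonds change, the electronic energy at B3LYP-D3(BJ)/def2-SVP in the gas phase stands at 14.4 kcal/mol above the minimum at the reactant end of the path; C10-S2 is 2.95 Å long (bond order 0.03), C6-S2 is 2.70 Å long (0.10).

The point at 99% of that stretch is not the path's end: its energy stands 2.5 kcal/mol above the minimum at the product end of the path. The step carries a reaction energy of 11.9 kcal/mol at B3LYP-D3(BJ)/def2-SVP in the gas phase, in electronic energy, between the minima at the two ends of the path. B3LYP-D3(BJ)/def2-SVP puts this step's reaction energy too low: on the same geometries ωB97M-V/def2-TZVP gives +21.1 kcal/mol.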